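Take this step with me: `CCOC(=O)[C:2]1=[CH:7][C:4](=O)[C:3]1(C)C>>CCOC(=O)[C:2]([CH:7]=[C:4]=O)=[C:3](C)C`. The forecaster's first thought was that the single bond between the quaternary carbon and the carbonyl carbon would be a weak one. The step drawn here, read from left to right, is an electrocyclic ring opening of a cyclobutenone to a vinylketene.

What can you read off the drawings alone? The left side holds a four-membered ring. The ring carbonyl sits on C4, the two methyl groups stand on C3, the ester group stands on C2, and C7 bears one hydrogen. Going to the right, C4-C3 breaks, C4-C7 rises to a double bond, C2-C3 rises to a double bond, and C7-C2 drops to a single bond. One bond breaks here and none forms.

Now follow the forecaster a little further. It reasoned that the two methyl groups would help the alkene character developing at C3. It thought the ester group on C2 would slightly ease the shift of electron density toward the ketene oxygen. The forecaster judged that opening the ring would be the main driving force, and it expected the product to lie below the reactant in energy. From these features it guessed a figure for the barrier. What about the geometry of the saddle point? The forecaster expected C4-C3 to be stretched there, with the methyl groups only partly rotated. It pictured that bond as partly broken and, mistakenly, the ring as partway to planarity: a cyclobutenone ring is essentially planar to begin with. The forecaster expected the energy release to pull the transition state toward the reactant. It still concluded that the transition state would be central.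

Leave the forecast there and turn to the calculation. Begin with the bond that breaks. The optimised structures have a C4-C3 distance of 1.57 Å at the reactant end of the path, and then comes a C4-C3 distance of 2.09 Å at the transition state. The forecast of 2.08 Å for C4-C3 came out 0.01 Å too short, which counts as a hit.

How high is the climb, and what does it cost to get there? Some conventions are needed for that question. The level is M06-2X/def2-TZVP//B3LYP-D3(BJ)/def2-SVP in the gas phase and the energies are given in electronic energy, unless something else is named; a barrier is counted from the reactant at its lowest located minimum. The step as a whole comes with a reaction energy of -5.0 kcal/mol in electronic energy between the separate, relaxed molecules of the two sides at M06-2X/def2-TZVP//B3LYP-D3(BJ)/def2-SVP in the gas phase. Does a surrounding medium matter for the climb? Going from the gas phase to the SMD (solvation model based on density) continuum model of acetonitrile at B3LYP-D3(BJ)/def2-SVP, in electronic energy, raises the barrier, counted from the reactant at its lowest located minimum, by 1.4 kcal/mol. The other medium tells its own part of the story: going from the gas phase to the SMD (solvation model based on density) continuum model of toluene at B3LYP-D3(BJ)/def2-SVP, in electronic energy, moves the barrier, counted from the reactant at its lowest located minimum, by 0.9 kcal/mol, which counts as about the same. Now for the height itself, method by method. Keeping the structures of the saddle point and of the minima on both sides as B3LYP-D3(BJ)/def2-SVP gave them, the barrier in electronic energy above the reactant at its lowest located minimum in the gas phase is 27.4 kcal/mol at B3LYP-D3(BJ)/def2-SVP, 30.5 kcal/mol at M06-2X/6-311+G(d,p), 31.0 kcal/mol at M06-2X/6-31G(d), 33.0 kcal/mol at ωB97X-D/def2-SVP and 30.1 kcal/mol at M06-2X/def2-TZVP. The blind forecast of 27.0 kcal/mol for the barrier in electronic energy above the reactant at its lowest located minimum at M06-2X/def2-TZVP//B3LYP-D3(BJ)/def2-SVP in the gas phase came out 3.1 kcal/mol too low.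

That leaves the look of the saddle point, and for this you need one more convention. By bond order is meant the Wiberg bond order in the IAO basis, by charge the IAO charge, at B3LYP-D3(BJ)/def2-SVP. Take the charges on the two ends of the breaking bond, starting with 0.37 e on C4 at the reactant end of the path and 0.38 e on C4 at the transition state. The other end carries 0.01 e on C3 at the reactant end of the path and 0.00 e on C3 at the transition state. What do the bonds themselves show? The breaking bond has a C4-C3 bond order of 0.41. Around it the ring shows a C4-C7 bond order of 1.34, a C2-C3 bond order of 1.26 and a C7-C2 bond order of 1.38. C4-C3 stands at 58% of its change in bond order. Along the path the bonds change in one stage. And where on the path does the saddle point stand? The blind forecast that the transition state would be central holds: the transition state is central.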